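How close does the cyclohexyl radical stand to the methylene carbon of the alkene at the transition state?

The step as drawn is `c1(c(ncc(c1)-c1ccccc1)Cl)[C@H](O)[C:1](C(=O)OC)=[CH2:9].C1C[CH:4]CCC1>>[CH2:9]([C:1]([C@@H](O)c1cc(cnc1Cl)-c1ccccc1)C(=O)OC)[CH:4]1CCCCC1`. The step is an addition of a carbon radical at the methylene carbon of an alkene that bears a carbonyl group.

Which bonds have to change? The two partners are joined by one new bond: C9-C4 forms. On the alkene side, C9-C1 turns into a single bond. In the product, the unpaired electron sits on C1, and C4 is a ring carbon bonded to C9.

Which groups sit on the reacting atoms? C9 bears two hydrogens and nothing else. C1 carries the methyl ester group and a carbon with a hydroxyl group and a pyridine ring; that ring bears chlorine and a phenyl group. C4 carries one hydrogen and belongs to the cyclohexane ring.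

How long are the two bonds at the saddle point? The computed structure has C9-C4 at 2.40 Å at the transition state, alongside C9-C1 measuring 1.35 Å at the saddle point.

How does the alkene bond compare on the two sides of that structure? The calculation places C9-C1 measuring 1.33 Å at the reactant end of the path, and on the other side C9-C1 measuring 1.48 Å at the product end. The new bond appears there as C9-C4 measuring 1.55 Å in the path's last minimum.

How high is the climb? For the energies, barriers count from the two partners' complex, in gas-phase electronic energy. OrbMol v2 (a neural network potential) gave geometries and energies. The addition of the radical to C9 has a barrier of 1.7 kcal/mol. Just one starting conformer and arrangement of the partners was followed.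

And what is the energy of the product side? The step has a reaction energy that comes to -29.8 kcal/mol between the minima at either end. The potential stands in for ωB97M-V/def2-TZVPD.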